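What do I have in front of me? The first reaction is `C=[C:13]=[N:1]C.O/[CH:3]=[CH:4]\[NH2:8]>>[H]/[N:8]=[CH:4]/[CH:3](O)[C:13](=C)[NH:1]C`. The second reaction is `O=[C:9](O)[OH:2].C/[CH:14]=[C:10](\C)N>>C[C@@H:14]([C:9](=O)O)[C@@:10](C)(N)[OH:2]`.

I take the first reaction now. Two molecules go in. One of them is `C=[C:13]=[N:1]C`. I read it along the chain: a methylene carbon, a double bond to C13, a second double bond to N1, and a methyl group on N1. C13 sits between the two double bonds and carries no hydrogen. The other molecule is `O/[CH:3]=[CH:4]\[NH2:8]`. Its core is a two-carbon chain with a double bond between C3 and C4. C3 carries a hydroxyl group. C4 carries an amino group, and that nitrogen is N8. H8 is one of the two hydrogens on N8. I count the bonds to hydrogen off the drawing: five on each molecule, ten in all.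

One molecule comes out, `[H]/[N:8]=[CH:4]/[CH:3](O)[C:13](=C)[NH:1]C`. I walk along it. N8 holds one hydrogen and a double bond to C4. C4 is bonded to C3. C3 carries its hydroxyl group and a bond to C13. C13 still has its methylene group. N1 holds its methyl group and now also the former H8.

So two bonds form. C13-C3 is the new bond that joins the two molecules. N1-H8 is the other new bond, and it gives H8 a new nitrogen. One bond breaks, and that is N8-H8. Three more bonds change order as drawn. C3-C4 drops to a single bond. N8-C4 rises to a double bond. N1-C13 drops to a single bond. I trace the reacting atoms: C13, C3, C4, N8, H8, N1, and back to C13. They form a ring of six atoms. At the end there is a carbon-nitrogen double bond at C4 that was absent at the start. The two-carbon chain now also has a branch at C3.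

All barriers here stand at ωB97M-V/def2-TZVP on geometries from B3LYP-D3(BJ)/def2-SVP in the gas phase; each barrier is counted from the separated molecules. A frequency calculation at B3LYP-D3(BJ)/def2-SVP gives the zero-point and thermal terms; the temperature is 298.15 K. The first reaction's barrier in kcal/mol: electronic energy 25.4; with zero-point energy 24.5; enthalpy 23.7; free energy (harmonic, 1 atm) 36.7; free energy (low modes after Grimme, 1 M) 35.2.

The second drawing starts from another pair of molecules. One of them is `O=[C:9](O)[OH:2]`. Its centre is C9, with one double-bonded oxygen and two hydroxyl groups. O2 is the oxygen of one of these hydroxyl groups. The other molecule is `C/[CH:14]=[C:10](\C)N`. Its core is a double bond between C14 and C10. C14 carries a methyl group and one hydrogen. C10 carries a methyl group and an amino group. I count the bonds to hydrogen again: two on the molecule with C9, nine on the molecule with C14, eleven in all.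

One molecule comes out here too, `C[C@@H:14]([C:9](=O)O)[C@@:10](C)(N)[OH:2]`. C14 now holds its methyl group, its hydrogen and C9. C9 has become part of a carboxylic acid group, with one double-bonded oxygen and one hydroxyl group left. C10 now holds its methyl group, its amino group and O2. The drawing gives a defined configuration at both C14 and C10.

Two bonds form here as well: C14-C9 and C10-O2. One bond breaks: C9-O2. C10-C14 drops to a single bond. I trace the reacting atoms: C14, C9, O2, C10, and back to C14. They form a ring of four atoms. O2 keeps its hydrogen, so a whole hydroxyl group passes from C9 to C10. Every hydrogen stays on the atom that held it at the start.

The barrier of the second reaction, kind by kind, in kcal/mol: 28.8 (electronic energy), 29.5 (with zero-point energy), 28.6 (enthalpy), 42.7 (free energy, harmonic, 1 atm), 40.8 (free energy, low modes after Grimme, 1 M).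

Each drawing takes two molecules in and gives one out. At 298.15 K a move of the standard state from 1 atm to 1 M takes 1.9 kcal/mol (RT ln 24.46) off both free-energy barriers: two molecules become one saddle point in each reaction. What is left of the last step once the standard state is set aside, about +0.5 in the first reaction and about 0.0 kcal/mol in the second, is the low modes' treatment after Grimme.

I go back to the drawings and lay them next to each other. Each pair of starting molecules holds an amino group on a carbon-carbon double bond. In each drawing one carbon of that double bond takes on a new carbon-carbon bond, and that double bond ends as a single bond. Each drawing has two bonds that form and one that breaks. Now the contrasts. The reacting ring has six atoms in the first reaction and four in the second. The first reaction passes a lone hydrogen from one nitrogen to another. The second reaction passes a whole hydroxyl group from one carbon to another. The amino nitrogen of the first reaction ends in a double bond to carbon. The amino group of the second reaction comes through as an amino group. The product of the first reaction keeps a carbon-carbon double bond, at its methylene end. The product of the second reaction has none left. I count eight non-hydrogen atoms in the first reaction and nine in the second.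

Side by side, I see that one or more of the bonds that form or break in the first reaction end at a hydrogen atom, in the second reaction none does; both start from two molecules and end as one; the two are paired because their electronic barriers lie within 5.0 kcal/mol, their heavy atoms within three, they share no molecule and are not of one class. In electronic energy the second reaction's barrier is the higher by 3.4 kcal/mol, in free energy (low modes after Grimme, 1 M) by 5.6 kcal/mol: the gap has grown by 2.2 kcal/mol. Step by step, the first reaction's barrier less the second's changes by -1.6 with zero-point energy, by +0.1 on the way to enthalpy, by -1.1 on the way to free energy and by +0.4 kcal/mol in the last step: together -2.2 kcal/mol, from -3.4 kcal/mol in electronic energy to -5.6 kcal/mol in free energy (low modes after Grimme, 1 M); a plus raises the first reaction's barrier against the second's. The largest of the four parts is that of zero-point energy; that step leads in 57 of every 100 pairs of this kind (a hydrogen at the changing bonds in one reaction alone; both from two molecules to one) drawn as this one is, computed alike, in which one step leads at all. Adding zero-point energy moves the first reaction's barrier by -0.9 and the second reaction's by +0.7 kcal/mol: the first reaction's step is the lower by 1.6 kcal/mol.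

N8-H8 is the bond that breaks at the amino group on C4, at the nitrogen end of the two-carbon chain as drawn. The first reaction has ten modes above 2,500 cm-1 in the two separate molecules and nine at the saddle point; the second has eleven and eleven; in both the first count equals the number of bonds to hydrogen atoms; the first reaction has one such mode fewer at its saddle point and one bond to hydrogen that breaks, N8-H8; the second reaction has none fewer and none that breaks. Now I take each drawing's bonds to hydrogen and everything else, and the modes above 2,500 cm-1 move the first reaction's barrier by -5.0 and the second's by +0.1 kcal/mol: the first reaction's part is the lower by 5.1 kcal/mol; all other modes together move the first's by +4.1 and the second's by +0.6 kcal/mol. My pair has its moving hydrogen in the six-atom ring of one drawing, and the zero-point step is the lower where a hydrogen is among the atoms whose bonds form or break, as in 67 of 100 pairs of this kind; here every pair of the kind is counted, whichever step leads, and only the two zero-point steps are compared. The modes above 2,500 cm-1 are the stretches of the bonds to hydrogen; in the first reaction the hydrogen whose bond breaks has no such stretch at the saddle point, and that stretch's zero-point energy comes off the barrier; all other modes together take back 3.5 kcal/mol of the 5.1 kcal/mol that the modes above 2,500 cm-1 put between the two zero-point steps.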